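Question: the cyano-substituted cyclopentadiene `N#CC1=CC=CC1` and the trifluoromethyl aldehyde `O=CC(F)(F)F` can join in four ways; which bonds does each way make, what do the four transition states look like, and how high are the four barriers?

Start with the groups on the reacting atoms, using the labelled drawings `N#C[C:7]1=[CH:3][CH:4]=[CH:5]C1` and `FC(F)(F)[CH:9]=[O:1]`. The diene carbons run C7, C3, C4, C5 inside a five-membered ring. C7 carries the cyano group and has no hydrogen, while C5 carries a hydrogen; both are joined to the ring methylene. In the aldehyde, C9 carries the trifluoromethyl group and a hydrogen, and O1 is the carbonyl oxygen. The two ends of the diene differ, and so do the two ends of the carbonyl group. That gives two ways of pairing them.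

In the ortho pairing C7-C9 forms and C5-O1 forms, written out as `N#C[C:7]1=[CH:3][CH:4]=[CH:5]C1.FC(F)(F)[CH:9]=[O:1]>>N#C[C@@:7]12C[C@@H:5]([CH:4]=[CH:3]1)[O:1][C@H:9]2C(F)(F)F`. In the meta pairing C5-C9 forms and C7-O1 forms, written out as `N#C[C:7]1=[CH:3][CH:4]=[CH:5]C1.FC(F)(F)[CH:9]=[O:1]>>N#C[C@:7]12C[C@H:5]([CH:4]=[CH:3]1)[C@H:9](C(F)(F)F)[O:1]2`. In both pairings C3-C4 rises to a double bond, and the diene bonds C3-C7 and C4-C5 and the carbonyl bond C9-O1 drop to single bonds. Each pairing comes in an endo and an exo form, and the reacting atoms form a ring of six atoms at every transition state. The products are `N#C[C@]12C=C[C@H](C1)O[C@H]2C(F)(F)F` for endo ortho, `N#C[C@@]12C=C[C@@H](C1)[C@H](C(F)(F)F)O2` for endo meta, `N#C[C@@]12C=C[C@@H](C1)O[C@H]2C(F)(F)F` for exo ortho and `N#C[C@]12C=C[C@H](C1)[C@H](C(F)(F)F)O2` for exo meta. Three things are open. How long are the two new bonds at each transition state? Which of the two has come further? How high is each barrier?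

Take the lengths path by path. The optimised saddle point has C7-C9 at 2.00 Å and C5-O1 at 2.02 Å at the transition state of the endo ortho path. Its exo counterpart shows C7-C9 at 2.06 Å and C5-O1 at 1.99 Å at the transition state of the exo ortho path. For the other pairing the geometry has C5-C9 at 1.89 Å and C7-O1 at 2.15 Å at the transition state of the endo meta path, and the fourth structure has C5-C9 at 1.91 Å and C7-O1 at 2.17 Å at the transition state of the exo meta path.

For progress and charge a convention is needed: charges are IAO charges and bond orders are Wiberg bond orders in the IAO basis, at B3LYP-D3(BJ)/def2-SVP. As for the meta pairing in its endo form, C5-C9 is further along than C7-O1 at the transition state of the endo meta path. In the exo form, at the transition state of the exo meta path, C7-O1 is less advanced than C5-C9. On the position along the path, the transition state is central in all four paths.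

What charge sits on the cyano-bearing carbon and on the oxygen? Where C7 meets carbon, the calculation finds a charge of -0.05 e on C7 at the transition state of the endo ortho path and a charge of -0.44 e on O1. Where C7 meets oxygen, the same two atoms carry a charge of 0.09 e on C7 at the transition state of the endo meta path and a charge of -0.46 e on O1.

Now the energies, with the convention stated once: what follows is electronic energy at ωB97M-V/def2-TZVP on geometries from B3LYP-D3(BJ)/def2-SVP in the gas phase wherever nothing else is named, with each barrier counted from the separated molecules. The four barriers come out as follows, in rising order of the barrier in electronic energy above the separated molecules at ωB97M-V/def2-TZVP//B3LYP-D3(BJ)/def2-SVP in the gas phase: the endo ortho path, 14.7 kcal/mol, and the endo meta path, 15.6 kcal/mol, about the same; the exo meta path, 17.6 kcal/mol, and the exo ortho path, 18.0 kcal/mol, about the same. The series spans a range of 3.3 kcal/mol between the lowest and the highest value of the barrier in electronic energy above the separated molecules at ωB97M-V/def2-TZVP//B3LYP-D3(BJ)/def2-SVP in the gas phase in the series. For the two ortho forms, the barrier in electronic energy above the separated molecules at ωB97M-V/def2-TZVP//B3LYP-D3(BJ)/def2-SVP in the gas phase of the exo ortho path lies 3.3 kcal/mol above that of the endo ortho path. How do the products compare? The reaction energies stand in rising order of the reaction energy in electronic energy between the separate, relaxed molecules of the two sides at ωB97M-V/def2-TZVP//B3LYP-D3(BJ)/def2-SVP in the gas phase: the exo ortho path, -14.2 kcal/mol, and the endo ortho path, -14.1 kcal/mol, and the exo meta path, -14.0 kcal/mol, and the endo meta path, -13.3 kcal/mol, about the same.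

There remains the pair of endo paths. Computed, the barrier in electronic energy above the separated molecules at ωB97M-V/def2-TZVP//B3LYP-D3(BJ)/def2-SVP in the gas phase of the endo meta path and that of the endo ortho path lie 0.9 kcal/mol apart, which counts as about the same. The verdict on the fork is that the endo ortho path and the endo meta path lie too close to name a winner.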